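`Fc1ccccc1[C:2]#[N+:1][S-:6].CO[C:5]#[CH:7]>>CO[c:5]1[s:6][n:1][c:2](-c2ccccc2F)[cH:7]1`
`Fc1ccccc1[C:2]#[N+:1][S-:6].c1coc([C:5]#[CH:7])n1>>Fc1ccccc1-[c:2]1[n:1][s:6][c:5](-c2ncco2)[cH:7]1`
Read from left to right, both reactions drawn here are of one class: each is a 1,3-dipolar cycloaddition of a nitrile sulfide to an alkyne.

Both reactions start from the same nitrile sulfide, whose chain runs from C2 through N1 to S6, with a formal positive charge on N1 and a formal negative charge on S6. C2 carries a phenyl ring with a fluorine on the ring position ortho to the point of attachment. The partner in each reaction is a terminal alkyne, with its triple bond between C5 and C7 and a hydrogen on C7. Two bonds form in each reaction: C2-C7 joins the carbon of the nitrile sulfide to the terminal alkyne carbon, and S6-C5 joins sulfur to the substituted alkyne carbon. C2-N1 and C7-C5, each a triple bond as drawn, end up as bonds of a new ring. The one group that changes stands on C5. In the methoxy member, C5 carries an oxygen bonded to a methyl group. In the oxazol-2-yl member, C5 carries an oxazole ring, attached through the ring carbon between its oxygen and its nitrogen. In both members the changed group therefore sits directly on an atom that gains a bond. Each product is an isothiazole, with a five-membered ring. Its ring atoms run S6, N1, C2, C7, C5 and back to S6, with the fluorophenyl group on C2, hydrogen on C7 and the member's own group on C5.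

The barriers are told in electronic energy, all of them at B3LYP-D3(BJ)/def2-SVP; both media are asked on one set of geometries, optimised in the gas phase; which barrier is the lower is said only for gaps over 1.0 kcal/mol; both members' barriers are counted from the separated molecules.

In the gas phase the calculation gives 8.1 kcal/mol for the methoxy member and 4.6 kcal/mol for the oxazol-2-yl member, a gap of 3.5 kcal/mol with the oxazol-2-yl member as the lower.

The methoxy member's barrier stands at 9.2 kcal/mol and the oxazol-2-yl member's at 6.3 kcal/mol in a conductor-like polarizable continuum model of toluene, a gap of 2.9 kcal/mol with the oxazol-2-yl member as the lower.

With the change of medium the methoxy member's barrier moves by +1.1 kcal/mol and the oxazol-2-yl member's by +1.7 kcal/mol; the oxazol-2-yl member's barrier less the methoxy member's makes a gap of -3.5 kcal/mol before the change and of -2.9 kcal/mol after, a move of 0.6 kcal/mol.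

Taking the counted pairs of the class together, 312 pairs of 247 reactions, 1.2 kcal/mol is the median size of a barrier's move and 0.1 kcal/mol that of a gap's; eight of ten gaps move by 0.3 kcal/mol or less; among the 99 pairs with a called gap in the gas phase the order is the same in the conductor-like model of toluene for 91, the other way round for none and too close to call for 8; this pair is among those counted.

Turning to a further pair of the class, the gap in the gas phase carries over to the conductor-like model of toluene as it is, within 0.3 kcal/mol in eight cases of ten; the barriers themselves move at least twice as far: 1.2 kcal/mol in the median against 0.1 kcal/mol; these numbers leave aside how near the continuum model comes to the truth.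

This pair's own move of the gap, 0.6 kcal/mol, lies beyond the 0.3 kcal/mol of eight in ten; the oxazol-2-yl member has the lower barrier in the gas phase and in the conductor-like model of toluene alike: the order holds.

How often such an estimate holds was counted on some computed cases of the class; for further cases it may hold less often.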